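`C1CCC([C:5]2=[CH:4][C:2](=[O:10])[C:1](=[O:7])[O:8]2)C1`

To break: O8-C1 and C1-C2, in `C1CCC([C:5]2=[CH:4][C:2](=[O:10])[C:1](=[O:7])[O:8]2)C1>>C1CCC([C:5]([CH:4]=[C:2]=[O:10])=[O:8])C1.[C-:1]#[O+:7]`; to make: no bond between atoms that start apart. The step drawn here, read from left to right, is a loss of carbon monoxide from a furan-2,3-dione to an alpha-oxoketene. The left side is a single molecule, `[O:10]=[C:2]1[CH:4]=[C:5](C2CCCC2)[O:8][C:1]1=[O:7]`: a five-membered ring of four carbons and one oxygen, with a cyclopentyl substituent. Going round it, O8 links C1 to C5, C1 carries the carbonyl oxygen O7 and is bonded to C2, C2 carries the carbonyl oxygen O10 and is bonded to C4, and C4 and C5 share the ring's carbon-carbon double bond. C4 holds one hydrogen and C5 holds the cyclopentyl group. The right side has two molecules. One is `[O:10]=[C:2]=[CH:4][C:5](=[O:8])C1CCCC1`, an open chain in which O8-C5 rises to a double bond, C4-C5 drops to a single bond and C2-C4 rises to a double bond, leaving C2 with two double bonds, one to C4 and one to O10. The other is `[C-:1]#[O+:7]`, carbon monoxide, built from C1 and O7: C1-O7, a double bond on the left, is drawn as a triple bond on the right, with a formal negative charge on C1 and a formal positive charge on O7. A reaction energy is the difference between the separate, relaxed molecules of the two sides; electronic energies in the gas phase are used throughout; one set of geometries, optimised at B3LYP-D3(BJ)/def2-SVP, serves both levels. At B3LYP-D3(BJ)/def2-SVP this step's reaction energy is 20.5 kcal/mol; at B3LYP-D3(BJ)/def2-TZVP it is 13.8 kcal/mol; the shift is -6.7 kcal/mol. Within the class, over 350 counted steps, the shift has a median of -6.6 kcal/mol, eight of ten from -7.7 kcal/mol to -6.1 kcal/mol; among those counted, this step lies inside that span. With a further step of this class in hand, the reaction energy at B3LYP-D3(BJ)/def2-TZVP is estimated as the one at B3LYP-D3(BJ)/def2-SVP less 6.6 kcal/mol; 1.1 kcal/mol is the margin, that span's farthest reach from its median; the margin is on the shift between the two levels alone, not on how accurate either level is. This step by the rule: 20.5 kcal/mol less 6.6 kcal/mol comes to 13.9 kcal/mol, where B3LYP-D3(BJ)/def2-TZVP gives 13.8 kcal/mol, a gap of 0.1 kcal/mol, inside the margin.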